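The question is how high the barrier of the step `[CH:4]#[N+:7][S-:5].COC(=O)[C:8]#[C:6]C(F)(F)F>>COC(=O)[c:8]1[cH:4][n:7][s:5][c:6]1C(F)(F)F` is, and which kind of energy that height refers to, given that one saddle point can be quoted as several different numbers.

C8 carries the ester group and C6 carries the trifluoromethyl group. C4 carries one hydrogen, and N7 stands between C4 and S5. The bonds that form are C4-C8 and S5-C6. The product holds a five-membered ring.

As drawn, from left to right, this step is a 1,3-dipolar cycloaddition of a nitrile sulfide to an alkyne.

From these structures, the forecaster reasoned that the ester and trifluoromethyl groups would lower the empty orbital of the alkyne. It reasoned that charge transfer from the dipole to the alkyne would then be very favourable. It thought the dipole a high-energy, weakly bound partner. The forecaster concluded that these features would keep the barrier down. The forecaster argued that a weak dipole with a fragile sulfur-nitrogen linkage would be consumed. It expected a ring with an aromatic sextet to take its place, so the step should run strongly downhill.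

The answer starts from the bare electronic energy. What follows is electronic energy at ωB97M-V/def2-TZVP on geometries from B3LYP-D3(BJ)/def2-SVP in the gas phase wherever nothing else is named, with each barrier counted from the separated molecules.

The saddle point stands at a barrier of 3.6 kcal/mol in electronic energy above the separated molecules at ωB97M-V/def2-TZVP//B3LYP-D3(BJ)/def2-SVP in the gas phase. As to the height of this climb, the blind forecast of 9.0 kcal/mol for the barrier in electronic energy above the separated molecules at ωB97M-V/def2-TZVP//B3LYP-D3(BJ)/def2-SVP in the gas phase lies 5.4 kcal/mol over the calculated value.

The kinds of energy now follow one another. Next in line comes a barrier of 4.4 kcal/mol in electronic energy with zero-point energy above the separated molecules at ωB97M-V/def2-TZVP//B3LYP-D3(BJ)/def2-SVP in the gas phase. Then comes a barrier of 3.8 kcal/mol in enthalpy above the separated molecules at ωB97M-V/def2-TZVP//B3LYP-D3(BJ)/def2-SVP in the gas phase. The step to free energy gives a barrier of 15.6 kcal/mol in free energy (harmonic, 1 atm) above the separated molecules at ωB97M-V/def2-TZVP//B3LYP-D3(BJ)/def2-SVP in the gas phase. Going from electronic energy to free energy (harmonic, 1 atm) at B3LYP-D3(BJ)/def2-SVP in the gas phase raises the barrier, counted from the separated molecules, by 12.0 kcal/mol.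

The treatment of low modes after Grimme places the entropy of each vibration between that of a harmonic oscillator and that of a free rotor, the softer the vibration the closer to the rotor, while zero-point energy and enthalpy stay harmonic. That treatment gives a barrier of 16.0 kcal/mol in free energy (low modes after Grimme, 1 atm) above the separated molecules at ωB97M-V/def2-TZVP//B3LYP-D3(BJ)/def2-SVP in the gas phase. For the other standard state, the harmonic route gives a barrier of 13.7 kcal/mol in free energy (harmonic, 1 M) above the separated molecules at ωB97M-V/def2-TZVP//B3LYP-D3(BJ)/def2-SVP in the gas phase. The route after Grimme gives a barrier of 14.1 kcal/mol in free energy (low modes after Grimme, 1 M) above the separated molecules at ωB97M-V/def2-TZVP//B3LYP-D3(BJ)/def2-SVP in the gas phase.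

What remains is where the step leads, which is the product `COC(=O)c1cnsc1C(F)(F)F`.

The path shows a reaction energy in electronic energy between the minima at the two ends of the path at ωB97M-V/def2-TZVP//B3LYP-D3(BJ)/def2-SVP in the gas phase that comes to -91.8 kcal/mol. The geometry calculation shows a reaction energy in electronic energy between the minima at the two ends of the path at B3LYP-D3(BJ)/def2-SVP in the gas phase that comes to -83.7 kcal/mol. The separated molecules give a reaction energy in electronic energy between the separate, relaxed molecules of the two sides at ωB97M-V/def2-TZVP//B3LYP-D3(BJ)/def2-SVP in the gas phase that comes to -97.6 kcal/mol. For this last quantity, the blind forecast of -72.0 kcal/mol for the reaction energy in electronic energy between the separate, relaxed molecules of the two sides at ωB97M-V/def2-TZVP//B3LYP-D3(BJ)/def2-SVP in the gas phase lies 25.6 kcal/mol over the calculated value.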